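Begin with the drawing of the difluoromethyl member: `CC[C:4]#[N+:5][CH2-:2].C[C:9]#[C:8]C(F)F>>CC[C:4]1=[N:5][CH2:2][C:9](C)=[C:8]1C(F)F`. On `[CH2-:2][N+:5]#[C:4]CC`, an ethyl group sits on C4, N5 stands next to it, and C2 is a bare methylene end. On the alkyne `C[C:9]#[C:8]C(F)F`, C9 carries a methyl group and C8 carries the difluoromethyl group. The other member keeps all of that and changes one thing: its alkyne is `C[C:9]#[C:8]CC#N`, with the cyanomethyl group on C8. Two bonds form, C4-C8 and C2-C9. Closing both gives a five-membered ring in the product `CCC1=NCC(C)=C1C(F)F`.

Where does the change sit, then? Right on C8, an atom that takes up a new bond. In the difluoromethyl group, both fluorines stand on the carbon bonded to C8. In the cyanomethyl group, a methylene stands between C8 and the cyano group.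

What would you expect from these structures? The forecaster reasoned that electron density would flow from the partner holding C2 and C4 into the alkyne, and that an alkyne poorer in electrons should have a lower barrier. It reasoned that the cyano group would act only in a muted way through its methylene. The forecaster expected the two fluorines to pull strongly on the alkyne. The branched carbon on C8 was expected to offset part of that gain at the forming bond. The forecaster concluded that the difluoromethyl member would have the lower barrier by a gap that it estimated.

Before any energy, you need the convention: unless something else is named, an energy here is an electronic energy at ωB97M-V/def2-TZVP on geometries from B3LYP-D3(BJ)/def2-SVP in the gas phase and a barrier is counted from the complex of the two partners. In the calculation, the blind forecast that the difluoromethyl member would have the lower barrier holds: the barrier in electronic energy above the complex of the two partners at ωB97M-V/def2-TZVP//B3LYP-D3(BJ)/def2-SVP in the gas phase for the difluoromethyl member, 9.5 kcal/mol, is lower than that for the cyanomethyl member, 12.8 kcal/mol. As a single difference, the barrier in electronic energy above the complex of the two partners at ωB97M-V/def2-TZVP//B3LYP-D3(BJ)/def2-SVP in the gas phase of the difluoromethyl member lies 3.3 kcal/mol below that of the cyanomethyl member. On the size of that gap, the blind forecast of 1.5 kcal/mol for the gap by which the difluoromethyl member would lie below the other, both barriers taken in electronic energy above the complex of the two partners at ωB97M-V/def2-TZVP//B3LYP-D3(BJ)/def2-SVP in the gas phase, came out 1.8 kcal/mol too small, which counts as a hit.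

Now open up each transition state. The bond to ask about is C4-C8, at the atom carrying the changed group, and its partner is C2-C9. How far has each of them come? The bond orders are of Wiberg's kind, in the IAO basis, at B3LYP-D3(BJ)/def2-SVP. C2-C9 and C4-C8 are about equally far along at the transition state of the difluoromethyl member, and C2-C9 and C4-C8 are about equally far along at the transition state of the cyanomethyl member. Where on the path do you stand at that point? The transition state is early in both members. Set the two members side by side, and the two members are about the same in the mean share of their change in bond order that the two forming bonds have made, the share of its change in bond order that C4-C8 has made, the share of its change in bond order that C2-C9 has made and the synchronicity, all at the transition state.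

And where does the step end? The reaction energy in electronic energy between the minima at the two ends of the path at ωB97M-V/def2-TZVP//B3LYP-D3(BJ)/def2-SVP in the gas phase for the cyanomethyl member, -91.9 kcal/mol, is higher than that for the difluoromethyl member, -93.8 kcal/mol.

One more look at the barriers, now on the geometry's own level: the calculation has a barrier of 8.6 kcal/mol in electronic energy above the complex of the two partners at B3LYP-D3(BJ)/def2-SVP in the gas phase for the difluoromethyl member, beside a barrier of 11.7 kcal/mol in electronic energy above the complex of the two partners at B3LYP-D3(BJ)/def2-SVP in the gas phase for the cyanomethyl member.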